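A: In the step `C[C:8](=[CH2:6])[CH-:2][N+:3]#[C:4]C1OCCO1>>C[C:8]1=[CH:2][N:3]=[C:4](C2OCCO2)[CH2:6]1`, how far does the barrier differ from one level of theory to another?

B: Start with the bonds. One bond has to be made, C4-C6, joining the carbon that carries the ring with two oxygens to the methylene end C6. No bond has to break outright. C8-C6, drawn double on the left, drops to a single bond, and C2-C8 rises to a double bond. C4-N3 is drawn triple on the left and double on the right. The formal charges on C2 and N3 are gone in the product, and the new bond closes a ring of five atoms: C4, C6, C8, C2 and N3. The methyl group on C8 and the ring with two oxygens on C4 are carried along unchanged.

The step drawn here, read from left to right, is a 1,5-electrocyclisation of a C-vinyl nitrile ylide.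

The saddle point and the minima on both sides were optimised at B3LYP-D3(BJ)/def2-SVP in the gas phase. Every other level is a single point on those geometries. That leaves three questions. How high is the barrier at the geometry's own level? What does each other level give for the same structures? And how large is the difference from the geometry's own value in each case?

Unless something else is named, barriers are counted from the reactant at its lowest located minimum and given in electronic energy, in the gas phase, at B3LYP-D3(BJ)/def2-SVP. Closing C4-C6 costs a 15.2 kcal/mol barrier in electronic energy above the reactant at its lowest located minimum at B3LYP-D3(BJ)/def2-SVP in the gas phase. Take next the level whose name differs from the geometry's own in the basis set alone, where single points on those geometries yield a 14.3 kcal/mol barrier in electronic energy above the reactant at its lowest located minimum at B3LYP-D3(BJ)/6-31G(d)//B3LYP-D3(BJ)/def2-SVP in the gas phase. Then the basis set of the geometry stays and the name in front of it changes, which brings a 14.9 kcal/mol barrier in electronic energy above the reactant at its lowest located minimum at ωB97X-D/def2-SVP//B3LYP-D3(BJ)/def2-SVP in the gas phase. The remaining level differs in both parts of its name, and there the step has a 15.5 kcal/mol barrier in electronic energy above the reactant at its lowest located minimum at M06-2X/6-311+G(d,p)//B3LYP-D3(BJ)/def2-SVP in the gas phase.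

Now the other end of the path, the product against the reactant. The geometry's own level has a reaction energy that comes to -39.3 kcal/mol in electronic energy between the reactant and the product, each at its lowest located minimum at B3LYP-D3(BJ)/def2-SVP in the gas phase. In the same order as before, the next level yields a reaction energy that comes to -41.4 kcal/mol in electronic energy between the reactant and the product, each at its lowest located minimum at B3LYP-D3(BJ)/6-31G(d)//B3LYP-D3(BJ)/def2-SVP in the gas phase. The one after it brings a reaction energy that comes to -47.7 kcal/mol in electronic energy between the reactant and the product, each at its lowest located minimum at ωB97X-D/def2-SVP//B3LYP-D3(BJ)/def2-SVP in the gas phase. The remaining level has a reaction energy that comes to -45.3 kcal/mol in electronic energy between the reactant and the product, each at its lowest located minimum at M06-2X/6-311+G(d,p)//B3LYP-D3(BJ)/def2-SVP in the gas phase.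

That leaves the third question, the barrier against the geometry's own value, level by level. For the level with the other basis set, in electronic energy in the gas phase, the change from B3LYP-D3(BJ)/def2-SVP to B3LYP-D3(BJ)/6-31G(d)//B3LYP-D3(BJ)/def2-SVP moves the barrier, counted from the reactant at its lowest located minimum, by 0.9 kcal/mol: the two values count as about the same. For the level with the same basis set and another name in front, in electronic energy in the gas phase, the change from B3LYP-D3(BJ)/def2-SVP to ωB97X-D/def2-SVP//B3LYP-D3(BJ)/def2-SVP moves the barrier, counted from the reactant at its lowest located minimum, by 0.3 kcal/mol: the two values count as about the same. For the level that differs in both parts of its name, in electronic energy in the gas phase, the change from B3LYP-D3(BJ)/def2-SVP to M06-2X/6-311+G(d,p)//B3LYP-D3(BJ)/def2-SVP moves the barrier, counted from the reactant at its lowest located minimum, by 0.3 kcal/mol: the two values count as about the same.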